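`[H]/N=[C:5](\N)[CH2:9][CH:8](C)[NH2:7]`

Look at C9-C5 in `[H]/N=C(\N)CC(C)N`: this bond breaks in the opening step. A sceptic wants to know what hangs on either side of it. With labels the molecule reads `[H]/[N:6]=[C:5](\N)[CH2:9][CH:8](C)[NH2:7]`. C5 is the carbon that carries the imine nitrogen N6, an amino group and the methylene carbon C9. C9 is bonded to C8, and C8 carries a methyl group and the amino nitrogen N7. The atoms C5, C9, C8 and N7 stand in a row in the drawing, and C5 and N7, at its two ends, have no bond to each other.

What does the step change in this row? In step 1 C5-N7 forms and C9-C5 and C8-N7 break. Take these two bonds away, join C5 to N7, and the drawing comes apart into two molecules, `C=CC` and `N=C(N)N`. In `C[CH:8]=[CH2:9]` C8 and C9 are bonded to each other, the bond between them is drawn double, and the methyl group sits on C8. In `N[C:5](=[NH:6])[NH2:7]` C5 carries three nitrogens: N6 by a double bond, N7, and one further amino group. Does any hydrogen have to change its place? Read off the drawings, N7 bears two hydrogens on both sides of the step, N6 bears one, C9 two and C8 one.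

At the saddle point the reacting atoms form a ring of four atoms: C5, C9, C8 and N7. How far apart are they there? The optimised structure has lengths of 1.52 Å for C5-N7 and 2.21 Å for C9-C5 and 1.73 Å for C8-N7 at the saddle point of step 1. What does each distance mean in terms of bonding? A definition comes in here: bond orders are Wiberg bond orders in the IAO basis and charges are IAO charges, at B3LYP-D3(BJ)/def2-SVP on the data set's geometries. The calculation finds a bond order of 0.86 for C5-N7 at the saddle point of step 1 and a bond order of 0.32 for C9-C5. Beside them stand a bond order of 0.63 for C8-N7 and a bond order of 1.20 for C8-C9.

How high does this picture stand, and what is an energy worth here? A barrier counts from the side before its step, each molecule optimised on its own, and stands, like every energy here, at B3LYP-D3/TZVP in the gas phase; all are electronic energies, without zero-point or thermal corrections. From the RGD1 data set come the energies, at B3LYP-D3/TZVP; from us the bond orders and charges, at B3LYP-D3(BJ)/def2-SVP on its geometries; the set tied each saddle point to its reaction by a trained classifier and reports no path followed from any of them at a DFT level. For the ring of four at the saddle point the computed answer is a barrier of 75.0 kcal/mol for step 1. And the two fragments? They come with a reaction energy of 14.5 kcal/mol for step 1. The way back from them meets a reverse barrier of 60.5 kcal/mol for step 1.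

Now a question of bookkeeping. What is a label worth once one molecule has come apart into two, one of them with three nitrogens on a single carbon? Labels run through the whole chain; which of several like atoms carries a label into the next step is our convention and no finding.

The second step has `N[C:5](=[NH:6])[NH2:7]` and `C[CH:8]=[CH2:9]` as its reactants. Which atoms of the two take part? They are the atoms of each drawn double bond: C5 and N6 in one molecule, C8 and C9 in the propene. In step 2 C9-C5 and C8-N6 form. The result is one molecule, `C[C@@H]1CC(N)(N)N1`, with labels `C[C@H:8]1[NH:6][C:5](N)([NH2:7])[CH2:9]1`. A ring of four atoms has closed in it: N6, C5, C9 and C8. C5 carries two amino groups outside the ring, one of them N7, and C8 carries the methyl group. Both double bonds of the reactants are drawn single in the product. The hydrogens can be counted here too: N6 bears one on both sides of this step, C9 two and C8 one.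

At the saddle point the reacting atoms form a ring of four atoms. How do the two new bonds stand in that one picture? The structure shows lengths of 2.59 Å for C9-C5 and 1.60 Å for C8-N6 at the saddle point of step 2. In bond orders that is a bond order of 0.11 for C9-C5 and a bond order of 0.78 for C8-N6. For the other two sides of the ring the values are a bond order of 1.13 for C8-C9 and a bond order of 1.28 for C5-N6.

What does this picture cost? The computed answer is a barrier of 55.4 kcal/mol for step 2. The closed ring comes with a reaction energy of 5.6 kcal/mol for step 2. Opening it again meets a reverse barrier of 49.8 kcal/mol for step 2.

What has changed between the two ends of the chain of steps? From the first structure to the last, by the labels: C5-N7 and C8-N6 are there at the end and were not at the start; C8-N7 was there at the start and is not at the end; C9-C5 breaks and forms again on the way.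

May the energies of two steps be laid on one scale at all? The data set computed each step by itself, as a separate entry. Laying them end to end is our doing: one entry's product side is the next entry's reactant side, and its energies in the two entries agree within 0.05 kcal/mol. Nothing in the numbers says that a molecule would take this road.

With that said, the next question is where the end and the top of this road lie. The end of this chain lies 20.1 kcal/mol above the starting molecule. No point of this chain lies higher than the saddle point of step 1, 75.0 kcal/mol above the starting molecule.

The other group of numbers places the second saddle point on that scale and sets the two barriers side by side. The saddle point of step 2 lies 69.9 kcal/mol above the starting molecule: the products of step 1 lie 14.5 kcal/mol above the starting molecule, and step 2's barrier of 55.4 kcal/mol comes on top of that. The largest barrier, 75.0 kcal/mol, is step 1's, and no rise to a later saddle point is larger: judged by electronic energy, step 1 is the slowest step of this chain.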